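Let us put the two molecules of one member on the board: `COC(=O)[C:2](C)=[N+:7]=[N-:3]` and `CC(=O)OCC[C:6]#[CH:9]`. We begin at C2, which carries a methyl group and the ester group and is double-bonded to N7. N7 bears the formal plus charge and is joined to the terminal N3, which bears the formal minus charge. On the other molecule the triple bond runs between C6 and C9. C9 is the terminal carbon with its one hydrogen, and C6 carries the chain.

Now we draw the whole reaction, `COC(=O)[C:2](C)=[N+:7]=[N-:3].CC(=O)OCC[C:6]#[CH:9]>>COC(=O)[C@:2]1(C)[N:7]=[N:3][CH:9]=[C:6]1CCOC(C)=O`, and read off the bookkeeping. Two bonds form, C2-C6 and N3-C9, and they close a ring of five atoms: C2, N7, N3, C9 and C6. In the drawing, C2-N7 drops to a single bond and C6-C9 drops to a double bond. C2 ends up as a ring carbon that keeps both its methyl group and its ester group.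

All of that is common to the four members. The molecule with C2 in it stays the same throughout, and every alkyne has a methylene group on C6. What varies is the group on that methylene, and it is bonded to none of the reacting atoms. We write the four alkynes underneath one another: `C#CCCOC(C)=O` with the acetoxymethyl group, `C#CCc1cccnc1` with the 3-pyridyl group, `C#CCc1ccoc1` with the 3-furyl group and `C#CCC1OCCO1` with the 1,3-dioxolan-2-yl group.

How do we sort them, going by the drawings alone? One way is by ring or chain: the acetoxymethyl group is an open chain, and the other three are rings. Another way is to look at the carbon attached to the methylene. In the acetoxymethyl group that carbon carries an ester oxygen, and in the 1,3-dioxolan-2-yl group it carries two ring oxygens. In the 3-pyridyl and 3-furyl groups it is a ring carbon with a double bond, and one further ring carbon separates it from the ring nitrogen or the ring oxygen. The ring at the transition state has five atoms in all four members.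

So two things are open on our board. How high is the climb for each member? And which other quantity moves from member to member beside it? We need a convention for the energies. Unless something else is named, an energy here is an electronic energy at ωB97M-V/def2-TZVP on geometries from B3LYP-D3(BJ)/def2-SVP in the gas phase and a barrier is counted from the separated molecules.

We set the open chain beside the nitrogen ring: the barrier in electronic energy above the separated molecules at ωB97M-V/def2-TZVP//B3LYP-D3(BJ)/def2-SVP in the gas phase for the 3-pyridyl member, 16.4 kcal/mol, is lower than that for the acetoxymethyl member, 17.5 kcal/mol. Then we take the two oxygen rings as a pair: the barrier in electronic energy above the separated molecules at ωB97M-V/def2-TZVP//B3LYP-D3(BJ)/def2-SVP in the gas phase for the 3-furyl member, 17.0 kcal/mol, and that for the 1,3-dioxolan-2-yl member, 16.4 kcal/mol, are about the same. All four barriers span a range of 1.1 kcal/mol between the lowest and the highest value of the barrier in electronic energy above the separated molecules at ωB97M-V/def2-TZVP//B3LYP-D3(BJ)/def2-SVP in the gas phase in the series. The method that supplied the geometries has a span of its own, a range of 1.3 kcal/mol between the lowest and the highest value of the barrier in electronic energy above the separated molecules at B3LYP-D3(BJ)/def2-SVP in the gas phase in the series.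

Let us try the reaction energy next, the step from the two separate molecules to the finished ring. For the open chain the calculation gives a reaction energy for the acetoxymethyl member of -51.5 kcal/mol in electronic energy between the separate, relaxed molecules of the two sides at ωB97M-V/def2-TZVP//B3LYP-D3(BJ)/def2-SVP in the gas phase. We write next to it a reaction energy for the 3-pyridyl member of -52.1 kcal/mol in electronic energy between the separate, relaxed molecules of the two sides at ωB97M-V/def2-TZVP//B3LYP-D3(BJ)/def2-SVP in the gas phase. The oxygen ring with the double bonds comes with a reaction energy for the 3-furyl member of -52.1 kcal/mol in electronic energy between the separate, relaxed molecules of the two sides at ωB97M-V/def2-TZVP//B3LYP-D3(BJ)/def2-SVP in the gas phase. The last entry in this column is a reaction energy for the 1,3-dioxolan-2-yl member of -50.6 kcal/mol in electronic energy between the separate, relaxed molecules of the two sides at ωB97M-V/def2-TZVP//B3LYP-D3(BJ)/def2-SVP in the gas phase.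

We turn from the ends of the path to the saddle point itself, and here we need one more convention. Bond orders are Wiberg bond orders in the IAO basis, at B3LYP-D3(BJ)/def2-SVP. Where on the path does the saddle point stand? The transition state is early in all four members.

Which of the two new bonds has come further in the open chain? C2-C6 has made 28% of its change in bond order at the transition state of the acetoxymethyl member, and N3-C9 has made 29% of its change in bond order. N3-C9 and C2-C6 are about equally far along at the transition state of the acetoxymethyl member.

We ask the same question of the 3-furyl alkyne. C2-C6 has made 28% of its change in bond order at the transition state of the 3-furyl member, and N3-C9 has made 30% of its change in bond order. At the transition state of the 3-furyl member, N3-C9 and C2-C6 are about equally far along.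

On to the nitrogen ring. On average the two forming bonds stand at 29% of their change in bond order at the transition state of the 3-pyridyl member. At the transition state of the 3-pyridyl member, C2-C6 and N3-C9 are about equally far along.

The ring with two saturated oxygens gets the same treatment. On average the two forming bonds stand at 29% of their change in bond order at the transition state of the 1,3-dioxolan-2-yl member. N3-C9 and C2-C6 are about equally far along at the transition state of the 1,3-dioxolan-2-yl member.

One column remains on the board: how evenly do the two forming bonds change? We enter a synchronicity of 0.98 at the transition state of the acetoxymethyl member and a synchronicity of 0.98 at the transition state of the 3-furyl member. Beside these we write a synchronicity of 0.99 at the transition state of the 3-pyridyl member and a synchronicity of 0.99 at the transition state of the 1,3-dioxolan-2-yl member.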